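Take the step `C[C@H:7]1[CH:9]=[C:1](c2ccncc2)[CH2:5][C:3]1=[O:4]>>C/[CH:7]=[CH:9]\[C:1](c1ccncc1)=[CH2:5].[C-:3]#[O+:4]` and start with what has to change: you must break C7-C3 and C5-C3, the two bonds that hold C3 in the ring. What happens to the rest of the ring? Read along the drawing: C7-C9 rises to a double bond, C1-C5 rises to a double bond, and C9-C1 drops to a single bond. And C3? It leaves with O4 as `[C-:3]#[O+:4]`, and you can read the triple bond between them in the drawing. Count the ring on the left and you get five atoms: C7, C9, C1, C5 and C3. The methyl group stands on C7 and the pyridine ring on C1, on both sides of the arrow.

The step drawn here, read from left to right, is a cheletropic loss of carbon monoxide from a cyclic ketone to a diene.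

Where was the geometry found? At B3LYP-D3(BJ)/def2-SVP: the saddle point and the minima on both sides were optimised there, and every other level you meet today is a single point on those geometries. What is open? How high is the barrier at each level, and how far does each number differ from the one at the geometry's own level? One convention to begin with: unless something else is named, an energy here is an electronic energy at B3LYP-D3(BJ)/def2-SVP in the gas phase, and a barrier is counted from the reactant at its lowest located minimum.

Start with the shifts, level by level. Set against B3LYP-D3(BJ)/def2-SVP, PBE0-D3(BJ)/def2-SVP//B3LYP-D3(BJ)/def2-SVP raises the barrier, counted from the reactant at its lowest located minimum, by 7.4 kcal/mol, both in electronic energy in the gas phase. Next, a different functional on the same basis set: set against B3LYP-D3(BJ)/def2-SVP, ωB97X-D/def2-SVP//B3LYP-D3(BJ)/def2-SVP raises the barrier, counted from the reactant at its lowest located minimum, by 8.9 kcal/mol, both in electronic energy in the gas phase. Next, that functional on a different basis set: set against B3LYP-D3(BJ)/def2-SVP, ωB97X-D/def2-TZVP//B3LYP-D3(BJ)/def2-SVP raises the barrier, counted from the reactant at its lowest located minimum, by 4.9 kcal/mol, both in electronic energy in the gas phase.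

And the barriers themselves, in the same order of levels? Keeping the structures of the saddle point and of the minima on both sides as B3LYP-D3(BJ)/def2-SVP gave them, the barrier in electronic energy above the reactant at its lowest located minimum in the gas phase is 57.8 kcal/mol at B3LYP-D3(BJ)/def2-SVP, 65.2 kcal/mol at PBE0-D3(BJ)/def2-SVP, 66.7 kcal/mol at ωB97X-D/def2-SVP and 62.7 kcal/mol at ωB97X-D/def2-TZVP.

Now the far end of the step, where you set the diene `C=C(/C=C\C)c1ccncc1` and `[C-]#[O+]` against `C[C@H]1C=C(c2ccncc2)CC1=O`. What does each level say here? The calculation starts you off with a reaction energy of 32.5 kcal/mol in electronic energy between the separate, relaxed molecules of the two sides at B3LYP-D3(BJ)/def2-SVP in the gas phase. Going on in the same order, you meet a reaction energy of 42.6 kcal/mol in electronic energy between the separate, relaxed molecules of the two sides at PBE0-D3(BJ)/def2-SVP//B3LYP-D3(BJ)/def2-SVP in the gas phase. Next stands a reaction energy of 36.2 kcal/mol in electronic energy between the separate, relaxed molecules of the two sides at ωB97X-D/def2-SVP//B3LYP-D3(BJ)/def2-SVP in the gas phase. The series closes on a reaction energy of 30.0 kcal/mol in electronic energy between the separate, relaxed molecules of the two sides at ωB97X-D/def2-TZVP//B3LYP-D3(BJ)/def2-SVP in the gas phase.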